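`Cl[C:4]#[N+:2][N-:6]c1ccccc1.Fc1c(F)c(F)c([C:9]#[CH:8])c(F)c1F`

What does replacing the pentafluorophenyl group on C9 by a 1,3-dioxolan-2-yl group do to the barrier of this ring closure and to its transition state?

In `Cl[C:4]#[N+:2][N-:6]c1ccccc1`, C4 carries the chlorine, N6 carries the phenyl group and N2 stands between them. In `Fc1c(F)c(F)c([C:9]#[CH:8])c(F)c1F`, the triple bond joins C8, which carries hydrogen, to C9, which carries the pentafluorophenyl group. The second member has `C1COC([C:9]#[CH:8])O1`, with the 1,3-dioxolan-2-yl group on the same C9. The pentafluorophenyl reaction as drawn is `Cl[C:4]#[N+:2][N-:6]c1ccccc1.Fc1c(F)c(F)c([C:9]#[CH:8])c(F)c1F>>Fc1c(F)c(F)c(-[c:9]2[n:6](-c3ccccc3)[n:2][c:4](Cl)[cH:8]2)c(F)c1F`. Two bonds form, C4-C8 and N6-C9, and a ring of five atoms closes. The varied group sits directly on C9, an atom that gains a bond, and one atom away from C8, the other alkyne carbon. The pentafluorophenyl group joins C9 through a carbon of its six-membered ring; the 1,3-dioxolan-2-yl group joins it through the ring carbon that bears both oxygens.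

The forecaster reasoned that the 1,3-dioxolan-2-yl group would behave like a slightly deactivated alkyl group, with its saturated carbon out of conjugation with the triple bond. The forecaster expected the pentafluorophenyl group to lower the accepting orbital of the alkyne through conjugation and to spread over its ring the character developing at C9. It thought that this alkyne should also bend toward the transition state with less effort. The forecaster expected a tighter complex of the two partners for this member to take back part of that advantage. The forecaster concluded that the pentafluorophenyl member would have the lower barrier, and it guessed a value for the gap.

The level is ωB97M-V/def2-TZVP//B3LYP-D3(BJ)/def2-SVP in the gas phase and the energies are given in electronic energy, unless something else is named; a barrier is counted from the complex of the two partners. The blind forecast that the pentafluorophenyl member would have the lower barrier does not hold: the barrier in electronic energy above the complex of the two partners at ωB97M-V/def2-TZVP//B3LYP-D3(BJ)/def2-SVP in the gas phase for the 1,3-dioxolan-2-yl member, 8.7 kcal/mol, is lower than that for the pentafluorophenyl member, 10.0 kcal/mol. As for the size of the difference, the blind forecast of 2.0 kcal/mol for the gap by which the pentafluorophenyl member would lie below the other, both barriers taken in electronic energy above the complex of the two partners at ωB97M-V/def2-TZVP//B3LYP-D3(BJ)/def2-SVP in the gas phase, came out 3.3 kcal/mol too large. Set side by side, the barrier in electronic energy above the complex of the two partners at ωB97M-V/def2-TZVP//B3LYP-D3(BJ)/def2-SVP in the gas phase of the 1,3-dioxolan-2-yl member lies 1.3 kcal/mol below that of the pentafluorophenyl member.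

Now the transition state of each member. Bond orders are Wiberg bond orders in the IAO basis and charges are IAO charges, at B3LYP-D3(BJ)/def2-SVP. For the two forming bonds, C4-C8 and N6-C9, and for the atom that carries the phenyl group, the two members are about the same in the share of its change in bond order that C4-C8 has made, the share of its change in bond order that N6-C9 has made and the charge on N6, all at the transition state. In the position along the path, the transition state is early in both members.

C9, the atom with the varied group, carries -0.04 e on C9 at the transition state of the pentafluorophenyl member and -0.06 e on C9 at the transition state of the 1,3-dioxolan-2-yl member. At the neighbouring atom C8, the charge on C8 at the transition state of the 1,3-dioxolan-2-yl member, -0.21 e, is more negative than that at the transition state of the pentafluorophenyl member, -0.18 e. At C4, the charge on C4 at the transition state of the 1,3-dioxolan-2-yl member, -0.07 e, is more negative than that at the transition state of the pentafluorophenyl member, -0.04 e.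

Now the end of the step. The reaction energy in electronic energy between the minima at the two ends of the path at ωB97M-V/def2-TZVP//B3LYP-D3(BJ)/def2-SVP in the gas phase for the 1,3-dioxolan-2-yl member, -113.8 kcal/mol, is lower than that for the pentafluorophenyl member, -107.8 kcal/mol.

Two further barriers close the comparison. The calculation has a barrier for the pentafluorophenyl member of 5.9 kcal/mol in electronic energy above the complex of the two partners at B3LYP-D3(BJ)/def2-SVP in the gas phase. Beside it stands a barrier for the 1,3-dioxolan-2-yl member of 5.5 kcal/mol in electronic energy above the complex of the two partners at B3LYP-D3(BJ)/def2-SVP in the gas phase.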